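The alkyne `C[C:1]#[C:9]OC` carries a methoxy group on C9 and a methyl group on C1. The other molecule, `O=c1[cH:2][cH:8][c:5](C(F)(F)F)[cH:4]o1`, is a six-membered lactone with a trifluoromethyl group on its ring. That group sits on C5, which forms no new bond and stands next to C4. In `O=c1o[cH:4][c:5](C(F)(F)F)[cH:8][cH:2]1.CO[C:9]#[C:1]C>>CO[C:9]1=[C:1](C)[C@@H:2]2C(=O)O[C@H:4]1[C:5](C(F)(F)F)=[CH:8]2`, C2-C1 and C4-C9 form, and a bridged lactone results. The methyl member swaps in `C[c:5]1[cH:8][cH:2]c(=O)o[cH:4]1`, a ring with a methyl group on C5, and keeps the same alkyne.

The forecaster reasoned that the lactone would pull density out of the ring and that the methoxy alkyne would donate into its empty orbital. From the structures one would expect a methyl group on C5 to push density into the ring, raise that empty orbital and weaken the match with the alkyne. A trifluoromethyl group should pull density out, lower the orbital and improve the match. The forecaster concluded that the trifluoromethyl member would have the lower barrier, and it guessed a size for the gap.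

Unless something else is named, an energy here is an electronic energy at ωB97M-V/def2-TZVP on geometries from B3LYP-D3(BJ)/def2-SVP in the gas phase, and a barrier is counted from the complex of the two partners. The blind forecast that the trifluoromethyl member would have the lower barrier does not hold: the barrier in electronic energy above the complex of the two partners at ωB97M-V/def2-TZVP//B3LYP-D3(BJ)/def2-SVP in the gas phase for the methyl member, 27.8 kcal/mol, is lower than that for the trifluoromethyl member, 29.4 kcal/mol. On the size of the gap, the blind forecast of 3.0 kcal/mol for the gap by which the trifluoromethyl member would lie below the other, both barriers taken in electronic energy above the complex of the two partners at ωB97M-V/def2-TZVP//B3LYP-D3(BJ)/def2-SVP in the gas phase, came out 4.6 kcal/mol too large. Read from one member to the other, the barrier in electronic energy above the complex of the two partners at ωB97M-V/def2-TZVP//B3LYP-D3(BJ)/def2-SVP in the gas phase of the methyl member lies 1.6 kcal/mol below that of the trifluoromethyl member.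

Now the transition states. C4 is the reacting atom beside the changed group. The bond to ask about is C4-C9. The bond orders are of Wiberg's kind, in the IAO basis, at B3LYP-D3(BJ)/def2-SVP. C4-C9 stands at 50% of its change in bond order at the transition state of the trifluoromethyl member, and C4-C9 stands at 45% of its change in bond order at the transition state of the methyl member. At the transition state of the trifluoromethyl member, C4-C9 is further along than C2-C1, and at the transition state of the methyl member, C4-C9 is further along than C2-C1. With C2-C1 brought in, the two members are about the same in the mean share of their change in bond order that the two forming bonds have made and the share of its change in bond order that C2-C1 has made, all at the transition state. The transition state is early in both members.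

How evenly do the two new bonds form? The synchronicity at the transition state of the methyl member, 0.62, is larger than that at the transition state of the trifluoromethyl member, 0.55.

The step closes on `COC1=C(C)[C@H]2C=C(C(F)(F)F)[C@@H]1OC2=O` and `COC1=C(C)[C@@H]2C=C(C)[C@H]1OC2=O`. For the whole path, the reaction energy in electronic energy between the minima at the two ends of the path at ωB97M-V/def2-TZVP//B3LYP-D3(BJ)/def2-SVP in the gas phase for the trifluoromethyl member, -39.7 kcal/mol, is higher than that for the methyl member, -41.2 kcal/mol.

The method behind the geometries comes to a 25.7 kcal/mol barrier in electronic energy above the complex of the two partners at B3LYP-D3(BJ)/def2-SVP in the gas phase for the trifluoromethyl member and a 24.6 kcal/mol barrier in electronic energy above the complex of the two partners at B3LYP-D3(BJ)/def2-SVP in the gas phase for the methyl member.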